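Here is the reaction as drawn, and you read it group by group: `CC(=O)N(C)[C:4]1=[C:10](Cl)[C:6](=[O:3])[C:5](=[O:9])[O:7]1>>CC(=O)N(C)[C:4]([C:10](Cl)=[C:6]=[O:3])=[O:7].[C-:5]#[O+:9]`. As drawn, from left to right, this step is a loss of carbon monoxide from a furan-2,3-dione to an alpha-oxoketene.

What sits on the reacting atoms? Start at C4. It is a ring carbon, and it carries a nitrogen that bears a methyl group and an acetyl group. Its partner in the ring double bond, C10, carries a chlorine atom. C6, next along the ring, bears the ketone oxygen O3. C5 bears the carbonyl oxygen O9 and is bonded to the ring oxygen O7, and O7 is also bonded to C4. How big is the ring? Count it in the drawn reactant: five members, four carbons and one oxygen. The acetyl group, the methyl group and the chlorine atom stand outside it, and the drawing leaves each of them where it is.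

Which bonds change? Two bonds break, O7-C5 and C5-C6. These are the two ring bonds of C5, so C5 departs with O9 as carbon monoxide, and C5-O9 rises to a triple bond. What becomes of the ring atoms that remain? O7 now has C4 as its only partner, and O7-C4 rises to a double bond. C10-C4 drops to a single bond, and C6-C10 rises to a double bond. What is new in the open chain? C4 is now a carbonyl carbon that bears O7 and the nitrogen, and C6 is the middle carbon of a ketene, with O3 on one side and C10, still bearing its chlorine, on the other.

B3LYP-D3(BJ)/def2-SVP, gas phase, for energies, geometries and harmonic frequencies alike; in this class one molecule passes through the saddle point, and both barriers count from the reactant at its lowest located minimum. Added here is the change in zero-point energy, the energy that a molecule's vibrations keep even at absolute zero. In electronic energy 28.3 kcal/mol, with zero-point energy 25.7 kcal/mol: this reaction's correction comes to -2.6 kcal/mol. Four in five of 313 counted reactions of the class show a correction from -3.0 kcal/mol to -2.5 kcal/mol, median -2.8 kcal/mol. Taking 2.8 kcal/mol off the electronic barrier of each of these reactions gave the one with zero-point energy to within 0.3 kcal/mol in at least four cases in five: the margin to keep. What the median correction gives here, 25.5 kcal/mol, misses the computed 25.7 kcal/mol by 0.2 kcal/mol: inside the margin.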